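`N#Cc1ccc([C@@:6]2(c3ccccc3)[CH2:3][C:9](=O)[O:4]2)cc1`

The bonds that change are C3-C6, O4-C9, C3-C9 and C6-O4, and all four lie in the one starting molecule of this reaction: `N#Cc1ccc([C@@:6]2(c3ccccc3)[CH2:3][C:9](=O)[O:4]2)cc1>>N#Cc1ccc([C:6](c2ccccc2)=[O:4])cc1.O=[C:9]=[CH2:3]`.

As drawn, from left to right, this step is a [2+2] cycloreversion of a beta-lactone to a ketene and a carbonyl compound.

The starting material, `N#Cc1ccc([C@@:6]2(c3ccccc3)[CH2:3][C:9](=O)[O:4]2)cc1`, is built around a four-membered ring of C6, C3, C9 and O4. C6 is the ring carbon that carries the two aryl groups: a plain phenyl ring and a phenyl ring with a cyano group at the para position. With those two groups, C3 and O4 on it, C6 holds four different substituents and is a stereocentre, drawn as one enantiomer. C3 is a methylene group between C6 and C9. C9 is the carbonyl carbon of the lactone: it carries a double bond to the oxygen outside the ring and is bonded to C3 and O4. O4 is the ring oxygen, between C9 and C6.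

Two bonds of the ring break: C3-C6 and O4-C9. The other two ring bonds stay, and each rises to a double bond: C3-C9 and C6-O4. None of the bonds that change lies in the aryl rings or the cyano group. The ring is gone, and the one molecule becomes two. In `N#Cc1ccc([C:6](=[O:4])c2ccccc2)cc1`, a diaryl ketone, C6 bears the same two aryl groups and a double bond to O4, and it is a stereocentre no longer. In `[CH2:3]=[C:9]=O`, ketene, C9 has double bonds to C3 and to its own carbonyl oxygen, and C3 keeps its two hydrogens.

Counted from the reactant at its lowest located minimum; in this class one molecule passes through the saddle point; all at B3LYP-D3(BJ)/def2-SVP in the gas phase, the geometries and harmonic frequencies too. Added here is the change in zero-point energy, the energy that a molecule's vibrations keep even at absolute zero. The barrier goes from 42.2 kcal/mol in electronic energy to 40.0 kcal/mol with zero-point energy: by -2.2 kcal/mol. Four in five of 166 counted reactions of the class show a correction from -3.5 kcal/mol to -2.6 kcal/mol, median -3.0 kcal/mol. Among these reactions a correction of -3.0 kcal/mol brought the electronic barrier to the one with zero-point energy, within a margin of 0.5 kcal/mol, in at least four cases in five. What the median correction gives here, 39.2 kcal/mol, misses the computed 40.0 kcal/mol by 0.8 kcal/mol: outside the margin. B3LYP-D3(BJ)/def2-SVP puts this step's electronic barrier too low: on the same geometries ωB97M-V/def2-TZVP gives 51.6 kcal/mol.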